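`C[N+:9]([BH-:7](c1ccco1)c1ccco1)=[CH2:5]>>C[N:9]([B:7](c1ccco1)c1ccco1)[CH3:5]`

`C[N+:9]([BH-:7](c1ccoc1)c1ccoc1)=[CH2:5]>>C[N:9]([B:7](c1ccoc1)c1ccoc1)[CH3:5]`

Each of the two reactions drawn here, read from left to right, is a hydride shift from boron to carbon in the Lewis adduct of a borane and an imine.

The single change between the two structures is the point at which each furan ring is attached to boron. In the 2-furyl member the ring carbon bonded to B7 stands next to the ring oxygen; in the 3-furyl member one ring carbon lies between them. Each ring has five atoms, four carbons and one oxygen. The rest of the drawing is common to both members. Each reactant is one molecule in which B7 bears H7, two furyl rings and N9, and carries a formal negative charge. N9 bears a methyl group and the methylene carbon C5, and carries a formal positive charge. In both reactions B7-H7 breaks and H7-C5 forms, and C5-N9 drops to a single bond. The bond between B7 and N9 is drawn single on both sides. The changed group sits directly on B7, an atom that loses a bond. Each product is a neutral molecule with no formal charges: B7 has three bonds, to N9 and the two furyl rings, and N9 carries two methyl groups, one of them made up of C5 and H7.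

Which barrier is the lower is said only for gaps over 1.0 kcal/mol; all barriers here come from one level, B3LYP-D3(BJ)/def2-SVP, in the gas phase; both members' barriers are counted from the reactant at its lowest located minimum; both kinds of energy rest on the geometries computed at B3LYP-D3(BJ)/def2-SVP, and the harmonic frequencies are computed there too; to get the zero-point-corrected energy, the harmonic vibrations' zero-point energy is added to the electronic energy.

The barriers in electronic energy are 33.0 kcal/mol for the 2-furyl member and 31.5 kcal/mol for the 3-furyl member; the 3-furyl member's is the lower by 1.5 kcal/mol.

In the zero-point-corrected energy the barrier is 31.4 kcal/mol for the 2-furyl member and 29.8 kcal/mol for the 3-furyl member; the gap is 1.6 kcal/mol, and the lower barrier is the 3-furyl member's.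

Going from electronic energy to the zero-point-corrected energy, the barrier of the 2-furyl member moves by -1.6 kcal/mol, that of the 3-furyl member by -1.7 kcal/mol; with its sign, as the 3-furyl member's barrier less the 2-furyl member's, the gap reads -1.5 kcal/mol and then -1.6 kcal/mol: a move of 0.1 kcal/mol.

Among 130 counted pairs that 95 reactions of the class form, a single barrier moves by a median of 1.4 kcal/mol, the gap of a pair by a median of 0.2 kcal/mol, signs left aside; eight of ten gaps stay within 0.4 kcal/mol; where the gap is called in electronic energy, in 83 pairs, the order holds in the zero-point-corrected energy in 80, turns in none and is too close to call in 3; the count takes in this pair too.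

When a further pair of the class is taken up, the gap in the zero-point-corrected energy is estimated as the gap in electronic energy, plus or minus 0.4 kcal/mol in eight cases of ten; a single barrier is another matter: its median move, 1.4 kcal/mol, is at least twice the gap's, 0.2 kcal/mol; the 0.4 kcal/mol comes from the spread of the gaps' moves and says nothing of the error of the harmonic treatment.

For this pair the gap's move is 0.1 kcal/mol: within the 0.4 kcal/mol that covers eight cases of ten; the 3-furyl member has the lower barrier in electronic energy and in the zero-point-corrected energy alike: the order holds.

How often such an estimate holds was counted on some computed cases of the class; for further cases it may hold less often.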